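`C[Si:2](C)(C)[C:6](c1ccc(C(F)(F)F)cc1)=[O:4]`

Three methyl groups and the carbon C6 sit on Si2 in the reaction drawn as `C[Si:2](C)(C)[C:6](c1ccc(C(F)(F)F)cc1)=[O:4]>>C[Si:2](C)(C)[O:4][C:6]c1ccc(C(F)(F)F)cc1`.

The step drawn here, read from left to right, is a 1,2-shift of silicon from carbon to oxygen in an acylsilane.

What else is bonded to C6 in the reactant, `C[Si:2](C)(C)[C:6](=[O:4])c1ccc(C(F)(F)F)cc1`? Besides Si2, it holds O4 through a double bond and a benzene ring through a single bond. O4 has C6 as its one partner.

What does the ring carry? Its one substituent beyond C6 is a trifluoromethyl group, and that group stands para to C6. Three fluorines sit on the carbon of this group. The remaining ring positions bear hydrogen.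

Which bonds change between the labelled atoms? Si2-O4 forms, a new bond from silicon to the carbonyl oxygen. Si2-C6 breaks. C6-O4 drops to a single bond.

What stands at these atoms in the product, `C[Si:2](C)(C)[O:4][C:6]c1ccc(C(F)(F)F)cc1`? O4 links Si2 and C6 through two single bonds. C6 has two bonds as drawn, one to O4 and one to the ring, and it carries no hydrogen. The drawing puts no formal charge on C6 or on any other atom. Reactant and product are isomers.

One level serves throughout, B3LYP-D3(BJ)/def2-SVP, and the energies are electronic; a barrier is counted from the reactant at its lowest located minimum; every structure stays as optimised in the gas phase; a solvent model changes the energy alone.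

For this step a barrier of 35.8 kcal/mol in the gas phase stands beside one of 37.7 kcal/mol in a conductor-like polarizable continuum model of acetonitrile: the change of medium shifts the barrier by +1.9 kcal/mol.

In the class as counted, 105 steps, this change of medium moves the barrier by +1.0 kcal/mol in the median; +0.2 kcal/mol to +1.7 kcal/mol covers eight of ten steps; this step is one of the counted; it lies above that span.

For a further step that belongs to this class, add 1.0 kcal/mol to its barrier in the gas phase to estimate the one in the conductor-like model of acetonitrile, the margin being 0.8 kcal/mol (so far does the span reach from its median); the margin speaks of the shift alone and leaves open whether the continuum model is right; with 0.8 kcal/mol of margin on 1.0 kcal/mol, eight cases of ten share the sign of the shift, while its size runs from +0.2 kcal/mol to +1.7 kcal/mol.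

With this step's own numbers the rule reads 35.8 kcal/mol plus 1.0 kcal/mol, or 36.8 kcal/mol, while the conductor-like model of acetonitrile gives 37.7 kcal/mol; the two lie 0.9 kcal/mol apart, outside the margin; the barrier in the gas phase, left as it is, lies 1.9 kcal/mol from the value computed in the conductor-like model of acetonitrile.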